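Every bond stays in place on both sides of this step, and we draw the start and the end alike: `C(=O)(O)c1cc2c(c(F)c1)nc(s2)N1CCC(F)(CC1)C[O:4][CH2:8][c:12]1[c:6]([n:5]oc1C1CC1)-[c:1]1[c:11](ccc[cH:10]1)[C:2](F)(F)[F:3]`. The neural network potential OrbMol v2 supplied coordinates and energies. On the board we pick out an isoxazole ring joined through C6-C1 to a benzene ring, and we mark that bond as the moving part. From C8 the chain runs through O4 and a further methylene carbon to a fluorinated piperidine, whose nitrogen sits on a benzothiazole carrying a fluorine and a carboxylic acid. A cyclopropyl ring sits on the isoxazole as well. What happens here is a biaryl-type turn through the plane. Next to the axis, N5 is bare, C12 bears a methylene carbon, C10 bears a hydrogen and C11 bears a trifluoromethyl group. Now we put our questions on the board. Which edge of the isoxazole ring goes past the trifluoromethyl side at the top? Which atoms come nearest each other on each edge? Does the axis bond stretch, and does the angle at C6 open? Do the groups beside the axis turn along with the rings? What does the passage cost, and which end lies lower? The potential approximates ωB97M-V with def2-TZVPD. We take the rings first. At the top the twist about C6-C1 comes to 3°; it is about 65° at the outset and about 70° at the finish. The torsion angle C12-C6-C1-C11 is 177° at the top. At the top C12 faces C10 and N5 faces C11. The two edges come next. On the edge where C12 faces C10, the closest contact at the top is H8···H10 at 2.03 Å. Where N5 passes C11, the nearest approach is N5···F3 at 2.69 Å. We check the axis itself. C6-C1 runs from 1.48 Å at the outset to 1.49 Å at the top and to 1.48 Å at the finish. The angle N5-C6-C1 runs from 120° at the outset to 120° at the top and to 121° at the finish. Now we turn to the neighbours. A turn about C8-C12 comes with the motion, and at the top the torsion O4-C8-C12-C6 comes to -65°. A turn about C11-C2 comes with the motion. We finish with the energies. Barriers count from the first minimum, in gas-phase electronic energy. The passage is a climb of 8.4 kcal/mol to the saddle point. The path was followed from one initial conformer. We also write down a barrier of 6.2 kcal/mol for the way back. Counted from the start, the final form is 2.2 kcal/mol higher. The passage with C12 facing C11 was not computed.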